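Read as drawn, `C[C:4](=O)/[CH:2]=[N:7]/C#N>>[H]/[C-:2]=[N+:7](\C#N)[C:4](C)=O` has an acetyl group on C2 and a cyano group on N7. What changes in this step is this: a carbon-nitrogen bond forms and a carbon-carbon bond breaks; the class of this step holds steps that start from one molecule, taken from two public data sets and computed anew, that share one pattern of such changes with it. For the class it counts which bonds change and which of them share an atom, nothing else in the molecule; no member has more than 10 non-hydrogen atoms.

What is the reactant? It is an open chain of seven non-hydrogen atoms with no formal charges.

What stands at each reacting atom? C4 is the carbonyl carbon of the acetyl group: it bears the methyl group and the oxygen, and its third neighbour is C2. C2 bears one hydrogen and is doubly bonded to N7. N7 has two neighbours, C2 and the carbon of the cyano group.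

Which bonds change? The C4-C2 bond breaks and the C4-N7 bond forms, and C4 is the atom that the two bonds share. The acetyl group passes from C2 to N7, the neighbouring atom across the double bond.

What is new in the product? The new C4-N7 bond gives N7 a third neighbour and a formal positive charge. C2 now bears its hydrogen as its one substituent, and it carries a formal negative charge.

Geometries from B3LYP-D3(BJ)/def2-SVP; on them electronic energies in the gas phase, barriers from the minimum at the reactant end of the path. The barrier of this step: 67.5 kcal/mol at M06-2X/def2-TZVP; 67.7 kcal/mol at ωB97M-V/def2-TZVP; the move, +0.2 kcal/mol. For that change the class's median is -0.6 kcal/mol over 297 steps computed alike; eight of ten lie between -1.4 kcal/mol and +2.3 kcal/mol; this step lies inside that span. The class's median move, -0.6 kcal/mol, is smaller than the allowance, so it is the allowance that counts; take the barrier at M06-2X/def2-TZVP of a next step computed alike and add the median of its class; the barrier at ωB97M-V/def2-TZVP should lie within 2.9 kcal/mol of that: it held in eight of ten or more of these steps. With nothing added this step's barriers at M06-2X/def2-TZVP and at ωB97M-V/def2-TZVP lie 0.2 kcal/mol apart; once the median is added the distance is 0.8 kcal/mol (the sum: 66.9 kcal/mol): within the allowance; for this one step adding the median widens the miss. This step belongs to the 297 steps counted.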